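`C[B:4](C)[CH2:9][C:6](C)=[O:8]>>C[B:4](C)[O:8][C:6](C)=[CH2:9]`

`C[B:4](C)[CH2:9][C:6](c1c(F)c(F)c(F)c(F)c1F)=[O:8]>>C[B:4](C)[O:8][C:6](c1c(F)c(F)c(F)c(F)c1F)=[CH2:9]`

Read from left to right, both reactions drawn here are of one class: each is a 1,3-shift of boron from carbon to oxygen in an alpha-boryl ketone.

The single change between the two structures is the group on C6: the methyl member has a methyl group there, the pentafluorophenyl member a pentafluorophenyl group, a benzene ring with fluorine on each of its five free positions. The rest of the drawing is common to both. Each reactant is a ketone: C6 is the carbonyl carbon, double-bonded to O8 and joined to the methylene carbon C9, and C9 carries B4, a boron atom with two methyl groups. In both reactions the B4-O8 bond forms and the B4-C9 bond breaks, so boron passes from C9 to O8. In the same step C9-C6 rises to a double bond and C6-O8 drops to a single bond. The two methyl groups stay on B4 throughout. The varied group is bonded directly to C6, the atom next to both O8 and C9, between which B4 passes. C6 has the same three neighbours in reactant and product, and its bond to the varied group is drawn alike on both sides. Each product is a boron enolate: C9 is a terminal methylene group double-bonded to C6, C6 carries O8 and the varied group, and O8 is bonded to B4.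

Every barrier below is computed at B3LYP-D3(BJ)/def2-SVP in the gas phase; two barriers that lie 1.0 kcal/mol or less apart count as too close to call; both members' barriers are counted from the reactant at its lowest located minimum; no structure is optimised anew for the other kind of energy: geometries and harmonic frequencies are those of B3LYP-D3(BJ)/def2-SVP; 298.15 K and 1 atm, ideal gas, are the conditions of the free energies.

The methyl member's barrier stands at 9.7 kcal/mol and the pentafluorophenyl member's at 12.2 kcal/mol in electronic energy; between the two lies a gap of 2.5 kcal/mol, the methyl member being the lower.

The methyl member comes to a barrier of 11.1 kcal/mol in free energy, the pentafluorophenyl member to one of 13.5 kcal/mol; the gap is 2.4 kcal/mol, and the lower barrier is the methyl member's.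

Between electronic energy and free energy the two barriers move by +1.4 kcal/mol (the methyl member) and +1.3 kcal/mol (the pentafluorophenyl member); taken as the pentafluorophenyl member's barrier less the methyl member's, the gap is +2.5 kcal/mol in electronic energy and +2.4 kcal/mol in free energy, a move of 0.1 kcal/mol.

For the 30 pairs counted in this class, which 35 reactions make up, the sizes of the moves have these medians: 1.4 kcal/mol for a barrier, 1.0 kcal/mol for a gap; for eight of ten gaps the move is 2.0 kcal/mol or less; 23 of the pairs have a gap that is called in electronic energy: in free energy the order is kept in 19 of these, turned round in none and too close to call in 4; this pair is one of those counted.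

If a further pair of this class is in question, carry the gap over from electronic energy to free energy unchanged and allow 2.0 kcal/mol, which covers eight cases of ten; against a gap's 1.0 kcal/mol, a barrier's own median move is 1.4 kcal/mol: more, but not twice as much; these numbers leave aside how near the harmonic treatment comes to the truth.

The gap of this pair moves by 0.1 kcal/mol, which lies within the 2.0 kcal/mol that covers eight cases of ten; the pair's order holds: the methyl member has the lower barrier in electronic energy and in free energy.

How often such an estimate holds was counted on some computed cases of the class; for further cases it may hold less often.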